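`O=C(NC1CCCCC1)[N:6](C(=O)c1cc2ccccc2c(=O)o1)[CH:4]1[CH2:2][CH2:3][CH2:1][CH2:5][CH2:7]1`

Walk it with me from the left end. A cyclohexyl ring holds a nitrogen that keeps its hydrogen, and that nitrogen joins a urea carbonyl, which leads you to N6. From N6 another carbonyl runs out to a benzene ring fused to a lactone ring. The last bond of N6 takes you to C4, and there you stand in the other cyclohexane ring, C4-C2-C3-C1-C5-C7. What moves here? The step is a cyclohexane ring passing out of its chair. N6 on C4 is equatorial in the starting chair. Where do the numbers come from? The source of coordinates and energies is OrbMol v2, a neural network potential.

The forecaster began from the ordinary inversion of cyclohexane, taking this ring as a plain saturated carbocycle. The climb, in that view, led through a half-chair-like region where most ring carbons came near one plane and several torsions eclipsed, and the ring then relaxed into a twist-boat that kept some torsional and flagpole-type strain. N6 was judged a heavy substituent, with gauche contacts to C2 and C7 already present and the C4 hydrogen tucked toward the carbonyl groups. In the twist-boat the forecaster placed N6 roughly isoclinal, with new contacts across the ring offset as the nitrogen rotated and the ring eased its strain with the carbonyl oxygens, for a net effect near zero and perhaps a little relief at the end. The barrier was thought to stay near the parent value, as the distortion sat in the ring and the substituent could follow by small rotations about the C4-N6 bond. Any lost dispersion contact with the other cyclohexyl or the aromatic part was counted as minor.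

What did the calculation give? From the chair the ring goes over to a twist-boat. The potential was fitted to ωB97M-V with def2-TZVPD. The ring's puckering amplitude goes from 0.58 Å in the chair to 0.60 Å at the saddle point and to 0.79 Å in the twist-boat. Gas-phase electronic energy is meant, counted from the starting minimum. Leaving the chair, the ring crosses a barrier of 11.0 kcal/mol. The path began from one starting conformer. How did the forecast fare? The forecast of 10.8 kcal/mol for the barrier came out 0.2 kcal/mol too low. The end lies 5.3 kcal/mol above the start. For the end minus the start the forecast came to 5.6 kcal/mol, 0.3 kcal/mol too high. Standing in the twist-boat, you face a return barrier of 5.7 kcal/mol. Other ways out of this chair, and the other chair, were not computed.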